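In the step `N/[C:9](O)=[CH:3]\[C:4](=O)[CH3:1]>>N[C:9](O)([CH:3]=[C:4]=O)[CH3:1]`, the bond C1-C9 has to form and the bond C1-C4 has to break. The methyl carbon C1 starts on the carbonyl carbon C4 and ends on C9, the carbon that carries the amino and hydroxyl groups. C4 keeps its oxygen and C4-C3 rises to a double bond, so the product holds a cumulated chain of C3, C4 and oxygen. C9-C3 drops to a single bond, and C9 ends with four single bonds, to nitrogen, oxygen, C1 and C3. At the saddle point the reacting atoms form a ring of four atoms.

The saddle point and the minima on both sides were optimised at B3LYP-D3(BJ)/def2-SVP, and each other level discussed here is a single point on those geometries. Two questions are open. What barrier does each level give for this one step? And how far does each single point stand from the geometry's own level?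

What follows is electronic energy at B3LYP-D3(BJ)/def2-SVP in the gas phase wherever nothing else is named, with each barrier counted from the minimum at the reactant end of the path. The geometry's own level gives a barrier of 69.7 kcal/mol in electronic energy above the minimum at the reactant end of the path at B3LYP-D3(BJ)/def2-SVP in the gas phase. The first single point carries a barrier of 70.5 kcal/mol in electronic energy above the minimum at the reactant end of the path at B3LYP/def2-SVP//B3LYP-D3(BJ)/def2-SVP in the gas phase. The second single point carries a barrier of 72.3 kcal/mol in electronic energy above the minimum at the reactant end of the path at M06-2X/def2-TZVP//B3LYP-D3(BJ)/def2-SVP in the gas phase. The third single point, on the same structures, carries a barrier of 70.8 kcal/mol in electronic energy above the minimum at the reactant end of the path at ωB97M-V/def2-TZVP//B3LYP-D3(BJ)/def2-SVP in the gas phase.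

Now the reaction energies, taken in the same sequence of levels. For the geometry's own level the calculation arrives at a reaction energy in electronic energy between the minima at the two ends of the path at B3LYP-D3(BJ)/def2-SVP in the gas phase that comes to 14.4 kcal/mol. The first single point has a reaction energy in electronic energy between the minima at the two ends of the path at B3LYP/def2-SVP//B3LYP-D3(BJ)/def2-SVP in the gas phase that comes to 14.7 kcal/mol. The second has a reaction energy in electronic energy between the minima at the two ends of the path at M06-2X/def2-TZVP//B3LYP-D3(BJ)/def2-SVP in the gas phase that comes to 10.4 kcal/mol. The third has a reaction energy in electronic energy between the minima at the two ends of the path at ωB97M-V/def2-TZVP//B3LYP-D3(BJ)/def2-SVP in the gas phase that comes to 10.0 kcal/mol.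

That leaves the second question, which concerns the barrier of this saddle point alone. For the first single point, in electronic energy in the gas phase, the change from B3LYP-D3(BJ)/def2-SVP to B3LYP/def2-SVP//B3LYP-D3(BJ)/def2-SVP moves the barrier, counted from the minimum at the reactant end of the path, by 0.8 kcal/mol, which counts as about the same. For the second, in electronic energy in the gas phase, the change from B3LYP-D3(BJ)/def2-SVP to M06-2X/def2-TZVP//B3LYP-D3(BJ)/def2-SVP raises the barrier, counted from the minimum at the reactant end of the path, by 2.6 kcal/mol. For the third, in electronic energy in the gas phase, the change from B3LYP-D3(BJ)/def2-SVP to ωB97M-V/def2-TZVP//B3LYP-D3(BJ)/def2-SVP raises the barrier, counted from the minimum at the reactant end of the path, by 1.1 kcal/mol.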